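`C[C:4](=[CH2:7])[CH:5](N)[NH:1]C`

The bonds to be made are C5-C7 and N1-C4, and the bond to be broken is C5-N1, in the rearrangement `C[C:4](=[CH2:7])[CH:5](N)[NH:1]C>>C[C:4]1([NH:1]C)[CH2:7][CH:5]1N`. As drawn, the reactant `[CH2:7]=[C:4](C)[CH:5](N)[NH:1]C` is an open chain. C5 carries an amino group, a hydrogen and the methylamino nitrogen N1, and it is joined to C4. C4 carries a methyl group and is doubly bonded to C7, a methylene end. The product `C[NH:1][C:4]1(C)[CH2:7][CH:5]1N` holds a ring of three carbon atoms, C4, C5 and C7. In that ring C4 carries the methyl group and N1, while C5 keeps its amino group and its hydrogen. The methylamino nitrogen N1 therefore starts on C5 and ends on the neighbouring carbon C4. C5-C7 forms and closes the ring, and C4-C7 drops to a single bond. The amino group on C5 and the methyl group on C4 keep their bonds to those carbons throughout the drawing. In the calculation the reacting atoms form a ring of four atoms at the transition state. Two matters stay open: the place of the transition state on the path, and the sequence in which the bonds change.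

For everything below, the level is B3LYP-D3(BJ)/def2-SVP in the gas phase and the energies are given in electronic energy, unless something else is named; a barrier is counted from the minimum at the reactant end of the path. For the bonds themselves, charges are IAO charges and bond orders are Wiberg bond orders in the IAO basis. Begin the reading at N1, which stands on C5 in the reactant, and at its distance to C4, the carbon it has to reach. 1% into the stretch of the path in which the bonds change, the electronic energy at B3LYP-D3(BJ)/def2-SVP in the gas phase stands at 21.3 kcal/mol above the minimum at the reactant end of the path; C5-C7 is 2.47 Å long (bond order 0.00), N1-C4 is 2.14 Å long (0.07), C5-N1 is 1.57 Å long (0.88).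

Do C5-C7, N1-C4 and C5-N1 change together, or one after the other? Along the path C5-C7 lags behind N1-C4, and along the path C5-C7 lags behind C5-N1. The path has a single stage.

Where on the stretch does the transition state lie? The transition state comes at 47% of the stretch of the path in which the bonds change. For the bond orders at that saddle point, the three forming and breaking bonds have made 52% of their change in bond order at the transition state, on average: by that measure (under 40% early, over 60% late) it is central; where it lies on the way, in per cent of the stretch, is another measure.

How high does the path reach? The step has a barrier in electronic energy above the minimum at the reactant end of the path at B3LYP-D3(BJ)/def2-SVP in the gas phase that comes to 74.2 kcal/mol. Beside it stands a barrier in electronic energy above the minimum at the reactant end of the path at ωB97M-V/def2-TZVP//B3LYP-D3(BJ)/def2-SVP in the gas phase that comes to 77.2 kcal/mol.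

Return now to C5-C7, N1-C4 and C5-N1 at the saddle point itself. 47% into the stretch of the path in which the bonds change, the electronic energy at B3LYP-D3(BJ)/def2-SVP in the gas phase stands at 74.2 kcal/mol above the minimum at the reactant end of the path; C5-C7 is 2.41 Å long (bond order 0.16), N1-C4 is 1.64 Å long (0.66), C5-N1 is 2.20 Å long (0.26). The point at 47% of that stretch is not the path's end: its energy stands 58.8 kcal/mol above the minimum at the product end of the path. The step carries a 15.4 kcal/mol reaction energy in electronic energy between the minima at the two ends of the path at B3LYP-D3(BJ)/def2-SVP in the gas phase.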